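In `[OH+]=C([C:6](Cl)=[CH2:9])[C:1](Cl)=[CH2:8]>>OC1=[C:1](Cl)[CH2:8][CH2:9][C+:6]1Cl`, a chlorine atom sits on C1 and another on C6, and each of these two carbons carries a double bond to a methylene end, C8 on C1 and C9 on C6. The step drawn here, read from left to right, is a Nazarov cyclisation.

What is the molecule on the left? It is `[CH2:9]=[C:6](Cl)C(=[OH+])[C:1](=[CH2:8])Cl`, an open-chain cation with five carbons in a row: C8, C1, a central carbon without a label, C6, C9. The central carbon is joined to C1 and C6 and holds a hydroxyl oxygen by a double bond, and that oxygen bears the positive charge. Neither C1 nor C6 bears a hydrogen; C8 and C9 bear two each.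

Which bonds change between the labelled atoms? C9-C8 forms, a new carbon-carbon bond between the two methylene ends of the chain. C1-C8 drops to a single bond, and C9-C6 drops to a single bond. Nothing leaves the molecule: both chlorine atoms and the hydroxyl hydrogen remain in place.

What is new in the product? It is `OC1=[C:1](Cl)[CH2:8][CH2:9][C+:6]1Cl`, with a five-membered carbon ring. C8 and C9 are now its two adjacent methylene groups. C1 keeps its chlorine and holds a double bond to the ring carbon that bears the hydroxyl group, now joined to its oxygen by a single bond. C6 keeps its chlorine and bears the positive charge.

Electronic energies in the gas phase, barriers from the reactant at its lowest located minimum; both levels on geometries from B3LYP-D3(BJ)/def2-SVP. The barrier of this step: 12.7 kcal/mol at B3LYP-D3(BJ)/def2-SVP; 12.3 kcal/mol at ωB97M-V/def2-TZVP; the move, -0.4 kcal/mol. In its class, 130 steps computed alike, the same change comes to -1.2 kcal/mol in the median and to between -3.5 kcal/mol and +0.6 kcal/mol in eight of ten: this step lies inside that span. What to allow for on a next step of this class computed alike: 2.3 kcal/mol around the barrier at B3LYP-D3(BJ)/def2-SVP with the class's median added, as in eight of ten or more of these steps. This step's own sum, 11.5 kcal/mol, misses its barrier at ωB97M-V/def2-TZVP by 0.8 kcal/mol: within the allowance; without the median added the miss is 0.4 kcal/mol; this step is itself among the 130 steps counted.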